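Read as drawn, the step `C=[CH:2][N:1](O)[C:9](C)=O>>C[CH:9]=O.C=[C:2]=[N:1]O` starts from one neutral molecule, `C=[CH:2][N:1](O)[C:9](C)=O`, and ends in two, `C[CH:9]=O` and `C=[C:2]=[N:1]O`. The reactant is an amide whose nitrogen, N1, carries three groups: a hydroxyl group, an acetyl group bound through its carbonyl carbon C9, and a vinyl group bound through C2. What is called its class here: steps of two public data sets, computed anew, whose bonds form, break and change in order between the same elements and in the same pattern as this one's.

C2 and C9 are both attached to N1, and neither is attached to the other. C2 bears H2 and is double-bonded to a terminal methylene carbon. C9 bears a methyl group and a doubly bonded oxygen, and it carries no hydrogen in the reactant. The methyl group, the carbonyl oxygen, the methylene carbon and the hydroxyl group on N1 all keep their places on their atoms. The reactant as drawn contains no ring, and neither product does.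

Four bonds change among these atoms. C2-H2 breaks and C9-H2 forms, which carries H2 from one carbon on N1 to the other. N1-C9 breaks, and this separates the acetyl carbon from the nitrogen and divides the molecule in two. N1-C2 rises to a double bond. Two bonds therefore break, one forms and one changes in order. At the saddle point, the reacting atoms C2, H2, C9 and N1 form a ring of four atoms.

What is new in the products lies at three atoms. C9 now bears the former H2 as an aldehyde carbon, which makes one product acetaldehyde. C2 carries two double bonds, one to the methylene carbon and one to N1, and N1 has C2 and the hydroxyl group as its two neighbours, which makes the other product a ketenimine.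

The geometries come from B3LYP-D3(BJ)/def2-SVP; the barriers, electronic energies in the gas phase, count from the minimum at the reactant end of the path. This step's barrier is 98.2 kcal/mol at M06-2X/def2-TZVP and 96.7 kcal/mol at ωB97M-V/def2-TZVP: it moves by -1.5 kcal/mol. That move has a median of -1.1 kcal/mol in its class (86 steps computed alike) and runs from -2.0 kcal/mol to -0.3 kcal/mol in eight of ten: this step lies inside that span. Add the class's median to a barrier at M06-2X/def2-TZVP: in eight of ten or more of these steps the sum lay within 0.9 kcal/mol of the barrier at ωB97M-V/def2-TZVP; on a next step of the class allow for as much. This step's own sum, 97.1 kcal/mol, misses its barrier at ωB97M-V/def2-TZVP by 0.4 kcal/mol: within the allowance; with nothing added the two barriers lie 1.5 kcal/mol apart; this step is one of the 86 steps counted.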